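Which bonds, by their atom labels, have to be made and broken in `O=c1o[cH:3][cH:1][cH:2][c:5]1C(F)(F)F.O=[N+]([O-])c1ccc([C:6]#[CH:9])cc1>>O=C1O[C@H:3]2[CH:1]=[CH:2][C@:5]1(C(F)(F)F)[C:6](c1ccc([N+](=O)[O-])cc1)=[CH:9]2`?

As drawn, from left to right, this step is a Diels-Alder reaction of a 2-pyrone with an alkyne.

Two bonds form, and no bond breaks. C5-C6 forms between the ring carbon of the pyrone that bears the trifluoromethyl group and the alkyne carbon that bears the aromatic ring. C3-C9 forms between the ring carbon next to the ring oxygen and the terminal alkyne carbon.

What do the two molecules carry at these atoms? The pyrone is a six-membered ring of five carbons and one oxygen. The ring oxygen is bonded to C3 and to the carbonyl carbon, and the carbonyl carbon is bonded to C5. C3, C1 and C2 each bear one hydrogen, and C5 bears the trifluoromethyl group. In the alkyne, C6 bears a phenyl ring with a nitro group in the para position, and C9 bears one hydrogen.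

Which bonds change their order? As the pyrone is drawn with localised double bonds, C1-C3 and C5-C2 are double bonds, and C2-C1 is the single bond between them. C1-C3 drops to a single bond, C5-C2 drops to a single bond, and C2-C1 rises to a double bond. C6-C9 drops from a triple bond to a double bond.

What is new in the product? A six-membered all-carbon ring closes through C3, C1, C2, C5, C6 and C9. The ester bridge spans C3 and C5, so the product is bicyclic. C3 now bears the ring oxygen, one hydrogen, C1 and C9. C5 now bears the trifluoromethyl group, the carbonyl carbon, C2 and C6.

The geometries come from B3LYP-D3(BJ)/def2-SVP; the barriers, electronic energies in the gas phase, count from the separated molecules. The barrier of this step: 15.3 kcal/mol at B3LYP-D3(BJ)/def2-SVP; 23.6 kcal/mol at ωB97M-V/def2-TZVP; the move, +8.3 kcal/mol. For that change the class's median is +4.7 kcal/mol over 163 steps computed alike; eight of ten lie between +4.0 kcal/mol and +7.1 kcal/mol; this step lies over the upper end of that span. In eight of ten or more of these steps the class's median, added to the barrier at B3LYP-D3(BJ)/def2-SVP, gave the barrier at ωB97M-V/def2-TZVP to within 2.4 kcal/mol: on a next step of the class computed alike allow for that much. On this step itself 15.3 kcal/mol with the median added gives 20.0 kcal/mol, 3.6 kcal/mol from the 23.6 kcal/mol at ωB97M-V/def2-TZVP: outside that allowance; without the median added the miss is 8.3 kcal/mol; this step is one of the 163 steps counted.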